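A: How high is the barrier in each of these two molecules?
B: Turn to the drawings first: `c1nc2n(cc1)[c:4]([c:8]([n:7]2)-[c:3]1[cH:2]cc(Br)c[c:9]1[CH3:1])[NH:6]c1ccccc1`, compound P, and `c1(C(C)(C)C(=O)N(C)[c:14]2[c:16]([cH:12]cnc2)-[c:17]2[cH:15]ccc[c:11]2[CH3:10])cc(cc(C(F)(F)F)c1)C(F)(F)F`, compound Q.
A: What moves?
B: The step, each time, is a turn about the bond that joins two aromatic rings, through the plane. Each axis has a benzene ring on one end and a nitrogen-containing ring on the other.
A: Where do the numbers come from?
B: The neural network potential OrbMol v2 produced both geometries and energies.
A: What differs at the axis?
B: In compound P the partner of the benzene ring is a five-membered ring fused to a six-membered ring, and a bromine sits opposite the axis on the benzene ring. In compound Q the partner is a single six-membered ring, a pyridine, with its ring nitrogen opposite the axis.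
A: Take compound P first.
B: Around C3-C8 of compound P, C9 bears a methyl group, C2 bears a hydrogen, C4 bears a nitrogen substituent and N7 is bare. That nitrogen substituent is an amino group carrying a phenyl ring. At the saddle point C9 of compound P faces N7 and C2 faces C4. At the start the twist of one ring against the other of compound P is about 45°, at the transition state 6°, at the end about 55°. The torsion C9-C3-C8-C4 of compound P measures -174° in the transition structure. Where C9 of compound P passes N7, H1···N7 closes to 2.54 Å at the transition state. On the edge where C2 of compound P faces C4, the closest contact at the transition state is H2···N6 at 2.29 Å. C3-C8 of compound P is 1.47 Å at the start, 1.48 Å at the transition state and 1.48 Å at the end. At the transition state the angle C3-C8-N7 of compound P comes to 122°; it is 123° at the start and 123° at the end.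
A: And its energy?
B: Gas-phase electronic energy is meant, counted from the starting minimum. The calculation yields a 3.4 kcal/mol barrier for compound P. Each barrier comes from one starting conformer only. The step of compound P ends 1.4 kcal/mol above its start, which leaves a return barrier of compound P of 2.0 kcal/mol.
A: What stands behind those energies?
B: The potential was trained to match ωB97M-V with def2-TZVPD.
A: Now compound Q.
B: Next to the axis of compound Q, C11 bears a methyl group, C15 bears a hydrogen, C14 bears a nitrogen substituent and C12 bears a hydrogen. Here the nitrogen substituent is an amide, with a methyl group on its nitrogen and two trifluoromethyl groups on the far benzene ring of its acyl part. At the saddle point C11 of compound Q faces C12 and C15 faces C14. The angle between the two ring planes of compound Q is about 50° at the start, 1° at the transition state and about 70° at the end. Where C11 of compound Q passes C12, the nearest approach is H10···H12 at 1.91 Å. The calculation places a saddle point 11.7 kcal/mol above the start for compound Q. Counted from the start, the final form of compound Q is 1.7 kcal/mol higher.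
A: How far did the search go?
B: Each molecule has one located saddle point here, and more may exist.
A: Set side by side, what do the two barriers give?
B: From compound P to compound Q the barrier goes up by 8.3 kcal/mol.
A: Does the axis carry all of that?
B: These are different molecules, so a gap in barrier need not come from the axis alone.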